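Start with what the forecaster could see, and what it could not. It saw the two drawn structures, `C[c:3]1[n:9][nH][c:4](O)[cH:2]1` and `C[C:3]1=[CH:2][C:4]2(O)N[N:9]12`, and the list of bonds that change. It saw no energy, no length, no bond order. You are in the same position for the next few minutes, so look at the drawings with me.

What is there to read? The reactant is a five-membered ring with two neighbouring nitrogen atoms, a methyl group on C3 and a hydroxyl group on C4. C4 and N9 are not bonded in it. In the product they are: C4-N9 forms, and no bond of the ring is cut. The new bond divides the old ring into a three-membered ring and a four-membered ring, and C4 now carries four single bonds. In the drawing, C3-C2 rises to a double bond and C3-N9 drops to a single bond.

How did the reasoning go from there? The forecaster reasoned that the cyclic pi system of the reactant would be given up entirely. It reasoned that two small rings would have to be built in the same step. The hydroxyl group was expected to help the product a little, and the methyl group was expected to stay a spectator. The forecaster concluded that the reaction should be very costly in energy, with only a small extra hump on top for the way back. A barrier set almost wholly by the product's energy was therefore what it expected. The forecaster inferred that the transition state should look like the bicyclic product, with the new bond already contracted toward its final length.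

Now to the calculation, geometry before energy. How close have the two atoms come? The optimised saddle point, where the reacting atoms C4 and N9 form a ring of three atoms with the bridging nitrogen, has C4-N9 measuring 1.81 Å at the transition state, and the forecast of 1.75 Å for C4-N9 is 0.06 Å shorter than the calculated value and counts as a hit. For reference, the finished bicycle shows C4-N9 measuring 1.46 Å at the product end of the path.

How far along is the bond electronically? A word on terms: by bond order is meant the Wiberg bond order in the IAO basis, by charge the IAO charge, at B3LYP-D3(BJ)/def2-SVP. The new bond shows a C4-N9 bond order of 0.49 at the transition state, and C4-N9 stands at 47% of its change in bond order. On where the saddle point lies, the blind forecast that the transition state would be late does not hold: the saddle point is central.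

What does the climb cost? Here you need the convention: what follows is electronic energy at ωB97M-V/def2-TZVP on geometries from B3LYP-D3(BJ)/def2-SVP in the gas phase wherever nothing else is named, with each barrier counted from the minimum at the reactant end of the path. The product end lies at a reaction energy of 74.0 kcal/mol in electronic energy between the minima at the two ends of the path at ωB97M-V/def2-TZVP//B3LYP-D3(BJ)/def2-SVP in the gas phase. For the step itself the calculation finds a barrier of 88.2 kcal/mol in electronic energy above the minimum at the reactant end of the path at ωB97M-V/def2-TZVP//B3LYP-D3(BJ)/def2-SVP in the gas phase. The blind forecast of 72.0 kcal/mol for the barrier in electronic energy above the minimum at the reactant end of the path at ωB97M-V/def2-TZVP//B3LYP-D3(BJ)/def2-SVP in the gas phase lies 16.2 kcal/mol under the calculated value.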